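On the left of `O=[C:4]1[CH2:6][C@@H:8](c2cccc(Cl)c2)[O:3]1>>O=[C:4]=[CH2:6].Clc1cccc([CH:8]=[O:3])c1`, the groups at the reacting atoms can be read directly from the drawing. The reactant `O=[C:4]1[CH2:6][C@@H:8](c2cccc(Cl)c2)[O:3]1` is a beta-lactone, a four-membered ring of three carbon atoms and one oxygen atom. C4 is the carbonyl carbon of the ring: it carries a double-bonded exocyclic oxygen and is joined to the ring oxygen O3 and to C6. C6 is a methylene carbon with two hydrogens and no other substituent. C8 bears one hydrogen and an aryl group, and it is the one stereocentre of the molecule, drawn with a defined configuration. The aryl group is a benzene ring with a chlorine atom meta to the carbon attached to C8. The step drawn here, read from left to right, is a [2+2] cycloreversion of a beta-lactone to a ketene and a carbonyl compound.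

Two ring bonds break: C6-C8, between the methylene carbon and the aryl-bearing carbon, and O3-C4, the single bond between the ring oxygen and the carbonyl carbon. These two bonds share no atom. The other two ring bonds remain, and C6-C4 and C8-O3 each rise to a double bond. The ring thus divides into two two-atom fragments, C4 with C6 and C8 with O3, and one molecule gives two. The exocyclic oxygen on C4 and the chlorine-bearing aryl group appear in no listed bond change. What is new is one double bond in each product: the ketene `[CH2:6]=[C:4]=O` has cumulated double bonds at C4, and the aldehyde `[O:3]=[CH:8]c1cccc(Cl)c1` has a formyl group on the aryl ring, with C8 no longer a stereocentre.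

Counted from the reactant at its lowest located minimum; in this class one molecule passes through the saddle point; all at B3LYP-D3(BJ)/def2-SVP, geometries and harmonic frequencies too, as an ideal gas at 298.15 K and 1 atm. A Gibbs free energy of activation adds to the electronic barrier the changes in zero-point energy, thermal enthalpy and, times minus the temperature, entropy. In electronic energy 46.4 kcal/mol, in free energy 43.6 kcal/mol: this reaction's correction comes to -2.8 kcal/mol. By itself the entropy term is -0.3 kcal/mol: on one molecule's way to the saddle point, translation and nearly all rotation stay as they were. In the 166 reactions counted for this class the median correction is -3.4 kcal/mol, four in five from -4.2 kcal/mol to -2.7 kcal/mol; here it lies inside that range. Among these reactions a correction of -3.4 kcal/mol brought the electronic barrier to the one in free energy, within a margin of 0.8 kcal/mol, in at least four cases in five. 46.4 kcal/mol less 3.4 kcal/mol leaves 43.0 kcal/mol; computed: 43.6 kcal/mol; the gap, 0.6 kcal/mol, lies inside the margin. With the geometries unchanged, a better level, ωB97M-V/def2-TZVP, gives this step an electronic barrier of 53.6 kcal/mol.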